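`CO[C:7]1=[C:5](Cl)[CH2:4][O:8][C:1](=O)[CH2:9]1>>CO[C:7]([C:5](Cl)=[CH2:4])=[CH2:9].O=[C:1]=[O:8]`

`CC(C)[C:7]1=[C:5](Cl)[CH2:4][O:8][C:1](=O)[CH2:9]1>>CC(C)[C:7]([C:5](Cl)=[CH2:4])=[CH2:9].O=[C:1]=[O:8]`

The two reactions drawn here belong to one class: read from left to right, each is a retro-hetero-Diels-Alder loss of carbon dioxide from a 3,6-dihydro-2-pyranone to a diene.

The single change: the group on C7 is a methoxy group in the methoxy member and an isopropyl group in the isopropyl member, and the rest of the two drawings is alike. Each reactant is a six-membered ring of five carbons and one oxygen, with a carbonyl oxygen outside the ring. Walk round it from the substituted carbon: C7 is double-bonded to C5, which carries the chlorine; C5 is joined to the methylene C4; C4 to the ring oxygen O8; O8 to the carbonyl carbon C1; C1 to the methylene C9; and C9 back to C7. In both members two ring bonds break, C9-C1 and C4-O8, and no new pair of atoms gets joined. As drawn, C9-C7 rises to a double bond, C5-C4 rises to a double bond, C7-C5 drops to a single bond, and O8-C1 rises to a double bond. The varied group sits on C7, which is in neither breaking bond; C7 is next to C9, one end of C9-C1. The products are carbon dioxide, built from C1, O8 and the carbonyl oxygen, and a diene with C7 and C5 as its inner carbons, the chlorine on C5 and the varied group on C7.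

Both kinds of energy are asked on one set of geometries, optimised at B3LYP-D3(BJ)/def2-SVP, with the harmonic frequencies from there; all barriers here come from one level, B3LYP-D3(BJ)/def2-SVP, in the gas phase; at 1.0 kcal/mol or less a gap counts as too close to call; both members' barriers are counted from the reactant at its lowest located minimum; a free energy here means 298.15 K and an ideal gas at 1 atm for every molecule.

The methoxy member comes to a barrier of 32.5 kcal/mol in electronic energy, the isopropyl member to one of 40.0 kcal/mol: the two lie 7.5 kcal/mol apart, and the methoxy member has the lower barrier.

In free energy the calculation gives 31.0 kcal/mol for the methoxy member and 38.4 kcal/mol for the isopropyl member: the two lie 7.4 kcal/mol apart, and the methoxy member has the lower barrier.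

Going from electronic energy to free energy, the barrier of the methoxy member moves by -1.5 kcal/mol, that of the isopropyl member by -1.6 kcal/mol; the gap, the isopropyl member's barrier less the methoxy member's, goes from +7.5 kcal/mol to +7.4 kcal/mol: a move of 0.1 kcal/mol.

With 387 pairs of 306 reactions of this class counted, the median size of a barrier's move is 2.1 kcal/mol, that of a gap's move 0.5 kcal/mol; 1.1 kcal/mol or less holds for eight of ten gaps; counted over the 267 pairs whose gap is called in electronic energy: the same order in free energy in 242, the other order in 1, too close to call in 24; this pair is among those counted.

As for a further pair of this class, the estimate of the gap in free energy is the gap in electronic energy, to within 1.1 kcal/mol in eight cases of ten; against a gap's 0.5 kcal/mol, a barrier's own median move is 2.1 kcal/mol: twice as much or more; none of these numbers says how accurate the harmonic treatment is.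

This pair's gap moves by 0.1 kcal/mol, within the 1.1 kcal/mol that eight of ten keep; the pair's order holds: the methoxy member has the lower barrier in electronic energy and in free energy.

How often such an estimate holds was counted on some computed cases of the class; for further cases it may hold less often.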